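`C=C1[CH-:8][C@@H:5](N)[N+:7]1=C`

Only one bond has to be broken in this step, C5-N7, and no new bond has to be made between atoms that were apart. The reactant `C=C1[CH-:8][C@@H:5](N)[N+:7]1=C` is a four-membered ring. It holds the iminium nitrogen N7 with its exocyclic methylene group, the carbon C5 that bears the amino group, the carbanionic carbon C8, and a ring carbon that carries a further exocyclic methylene group. N7 has a formal positive charge and C8 a formal negative one, and C5 stands between them. When C5-N7 breaks, the ring opens. C8-C5 rises to a double bond, and both formal charges are gone in the open chain `C=C(/[CH:8]=[CH:5]/N)[N:7]=C`, where N7 remains as a neutral imine nitrogen next to a diene that ends in the amino group.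

How high is the saddle point that separates the charged ring from the neutral chain? How does the answer depend on the level at which the energy is taken? The geometries of the saddle point and of the two minima beside it were optimised once, and each further level is a single point on these structures. For the energies, the level is B3LYP-D3(BJ)/def2-SVP in the gas phase and the energies are given in electronic energy, unless something else is named; a barrier is counted from the minimum at the reactant end of the path. For the ring opening the calculation finds a 1.1 kcal/mol barrier in electronic energy above the minimum at the reactant end of the path at B3LYP-D3(BJ)/def2-SVP in the gas phase. The chain lies at a -52.5 kcal/mol reaction energy in electronic energy between the minima at the two ends of the path at B3LYP-D3(BJ)/def2-SVP in the gas phase.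

Next comes the level with a triple-zeta basis set, for which the result is a 2.2 kcal/mol barrier in electronic energy above the minimum at the reactant end of the path at M06-2X/def2-TZVP//B3LYP-D3(BJ)/def2-SVP in the gas phase. Against the geometry's own level, going from B3LYP-D3(BJ)/def2-SVP to M06-2X/def2-TZVP//B3LYP-D3(BJ)/def2-SVP, in electronic energy in the gas phase, raises the barrier, counted from the minimum at the reactant end of the path, by 1.1 kcal/mol. Ring and chain are separated here by a -53.6 kcal/mol reaction energy in electronic energy between the minima at the two ends of the path at M06-2X/def2-TZVP//B3LYP-D3(BJ)/def2-SVP in the gas phase.

The third level uses the same basis set as the second. Its single points yield a 1.7 kcal/mol barrier in electronic energy above the minimum at the reactant end of the path at ωB97M-V/def2-TZVP//B3LYP-D3(BJ)/def2-SVP in the gas phase, along with a -53.6 kcal/mol reaction energy in electronic energy between the minima at the two ends of the path at ωB97M-V/def2-TZVP//B3LYP-D3(BJ)/def2-SVP in the gas phase. As for the shift, going from B3LYP-D3(BJ)/def2-SVP to ωB97M-V/def2-TZVP//B3LYP-D3(BJ)/def2-SVP, in electronic energy in the gas phase, moves the barrier, counted from the minimum at the reactant end of the path, by 0.6 kcal/mol, which counts as about the same.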